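The forecaster reasoned that this step would be costly, and that thought came on seeing an open chain asked to close into a three-membered ring. The starting molecule is `C=C/C(C)=N\C(N)=O`, written with labels as `C/[C:8](=[N:2]/[C:5](=O)[NH2:7])[CH:9]=[CH2:4]`. It carries a vinyl group, C9 and C4, on the imine carbon C8, and the imine nitrogen N2 is joined to the carbonyl carbon C5, which bears the amino nitrogen N7. The product is `C[C:8]1([N:2]=[C:5]=O)[CH2:4][CH:9]1[NH2:7]`. To get there, C8-C4 forms and closes the ring, N7-C9 forms, and C5-N7 breaks, which leaves C5 in an isocyanate group on N2.

The forecaster argued that the amide bond to be cut should be a stabilised one. It reasoned that the three changes would have to be coordinated in a single event. In the forecaster's view the terminal vinyl carbon would need to swing round to reach C8 while the amino nitrogen would reach across to C9 with its old bond only partly released. The forecaster thought that the methyl group on C8 would be of no help, and that the carbonyl group would assist only by leaving a stable isocyanate. The forecaster concluded that the barrier should be very high. The forecaster inferred that the transition state should look like the product, on the mistaken premise that the new bonds would belong to a small ring, when only C8-C4 does. It therefore expected both forming contacts to be short at the saddle point, with the carbon-nitrogen contact expected to be the shorter of the two.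

The geometry comes before any energy. In the optimised saddle point the reacting atoms form a ring of six atoms, and the path has a single stage. The ring-closing contact appears as C8-C4 measuring 2.28 Å at the transition state, against C8-C4 measuring 1.51 Å at the product end of the path. The blind forecast of 2.05 Å for C8-C4 at the transition state is 0.23 Å shorter than the calculated value. The migrating nitrogen is the next atom to locate. The computed structure has N7-C9 measuring 1.66 Å, to be set beside N7-C9 measuring 1.43 Å at the product end of the path. For this contact, the blind forecast of 1.95 Å for N7-C9 at the transition state is 0.29 Å longer than the calculated value. The bond that the nitrogen leaves shows C5-N7 measuring 1.59 Å, compared with C5-N7 measuring 1.37 Å at the reactant end of the path, and N7-C9 at the transition state, 1.66 Å, is longer than C5-N7, 1.59 Å. The motion across the saddle point has a single imaginary frequency of 497i cm-1, and of the stretching of the three forming and breaking bonds in the imaginary mode, N7-C9 makes up 79%.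

How high does this structure lie? As a convention for what comes next, energies are given in electronic energy at ωB97M-V/def2-TZVP//B3LYP-D3(BJ)/def2-SVP in the gas phase, unless something else is named, and a barrier is counted from the minimum at the reactant end of the path. The calculation finds a barrier of 57.7 kcal/mol in electronic energy above the minimum at the reactant end of the path at ωB97M-V/def2-TZVP//B3LYP-D3(BJ)/def2-SVP in the gas phase. On the height of the climb, the blind forecast of 62.0 kcal/mol for the barrier in electronic energy above the minimum at the reactant end of the path at ωB97M-V/def2-TZVP//B3LYP-D3(BJ)/def2-SVP in the gas phase lies 4.3 kcal/mol over the calculated value.

What remains is how far each bond has come at the saddle point. Here bond orders are Wiberg bond orders in the IAO basis and charges are IAO charges, at B3LYP-D3(BJ)/def2-SVP. For the ring closure, C8-C4 has made 30% of its change in bond order at the transition state, and for the amino transfer, N7-C9 has made 65% of its change in bond order. For the amide bond, C5-N7 has made 38% of its change in bond order. The calculation also states that at the transition state, C8-C4 is less advanced than N7-C9. Over the set, on average the three forming and breaking bonds stand at 44% of their change in bond order at the transition state, with a synchronicity of 0.77 at the transition state. Regarding the place of the saddle point along the path, the blind forecast that the transition state would be late does not hold: the saddle point is central.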